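`CC[C:6]#[N+:3][N-:2]C.C[N:5]=[CH2:8]`

Which ring of atoms carries the bond changes in this step? At the saddle point the reacting atoms form a ring of five: C6, N3, N2, C8 and N5. You can find each of them in the labelled reaction: `CC[C:6]#[N+:3][N-:2]C.C[N:5]=[CH2:8]>>CC[C:6]1=[N:3][N:2](C)[CH2:8][N:5]1C`. The step drawn here, read from left to right, is a 1,3-dipolar cycloaddition of a nitrile imine to an imine.

What are the two molecules? The nitrile imine is `CC[C:6]#[N+:3][N-:2]C`. Read it along its chain: C6 is triply bonded to N3, and N3 is bonded to N2. N3 carries a formal positive charge and N2 a formal negative charge, so the molecule as a whole is neutral. The imine is `C[N:5]=[CH2:8]`: N5 is doubly bonded to C8, and C8 is a methylene end with two hydrogens.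

What sits on the reacting atoms? Go round them one at a time. C6 bears an ethyl group, attached through that group's methylene carbon. N3 bears no substituent; its neighbours are C6 and N2 alone. N2 bears a methyl group, and so does N5. C8 bears hydrogens alone. You therefore have alkyl groups on C6, N2 and N5, and none on N3 or C8.

Which bonds form? Two. C6-N5 forms between the carbon end of the nitrile imine and the nitrogen of the imine. N2-C8 forms between the nitrogen end of the nitrile imine and the methylene end of the imine.

What becomes of the multiple bonds already there? C6-N3, triple as drawn in the nitrile imine, drops to a double bond. N5-C8 drops to a single bond. No bond breaks outright as drawn: every atom of the two reactants stays attached to its old neighbours.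

Now read the product, `CC[C:6]1=[N:3][N:2](C)[CH2:8][N:5]1C`. It holds one ring of five atoms. Walk round it from C6: C6 is doubly bonded to N3, N3 is singly bonded to N2, N2 is bonded to C8, C8 to N5, and N5 back to C6. The ethyl group stays on C6, the methyl groups stay on N2 and N5, and C8 is now a ring methylene between N2 and N5. The formal charges on N3 and N2 are gone: the product is drawn with none.

Energies are electronic, at B3LYP-D3(BJ)/def2-SVP in the gas phase, counted from the complex of the two partners; how far a bond has come means the share made of its change in Wiberg bond order between the path's two ends. The step has a barrier of 10.2 kcal/mol and a reaction energy of -55.8 kcal/mol. The saddle point in numbers: C6-N5 2.21 Å (bond order 0.25) and N2-C8 2.33 Å (bond order 0.23). At the saddle point the two forming bonds have come 22% of their way on the mean; its class, 42 steps computed alike, has a median of 21%, with eight of ten from 19% to 24%: this step lies inside that span. Up to a reaction energy of -52.4 kcal/mol, their median, these steps make up the more downhill half, with saddle points at a median of 20%; the other half at 22%: 2 points apart, the more downhill half the less far along, but step by step the tie is weak (a correlation of +0.31 between reaction energy and progress; under +0.50): in this class the two halves do not part clearly; this step is of the more downhill half. Three classes, computed alike and ordered by their median reaction energies, each with that median and, behind it, the median of how far the bonds have come at its saddle points: this step's class, 42 steps: -52.4 kcal/mol, 21%; a [2+2] cycloaddition of two ketenes to a 4-alkylidene beta-lactone (the diketene type), 119 steps: -30.8 kcal/mol, 33%; a [3,3]-sigmatropic shift of an allylic azide (Winstein rearrangement), 72 steps: +3.5 kcal/mol, 52%. On a next step of this step's class allow for 3 points to either side of the class's median: eight of ten or more of its steps lie within that.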